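Consider the reactant end of the path, where each partner still has the bonds it is drawn with. The step as drawn is `[CH:2]#[N+:5][S-:4].C[C:9](C)=[CH:1]c1cccc(Cl)c1>>C[C:9]1(C)[CH:2]=[N:5][S:4][C@H:1]1c1cccc(Cl)c1`. The step drawn here, read from left to right, is a 1,3-dipolar cycloaddition of a nitrile sulfide to an alkene.

In the nitrile sulfide `[CH:2]#[N+:5][S-:4]`, C2 carries one hydrogen and is triply bonded to N5, which bears the formal positive charge; N5 is joined to S4, which bears the formal negative charge. In the alkene `C[C:9](C)=[CH:1]c1cccc(Cl)c1`, C9 carries two methyl groups and is doubly bonded to C1, and C1 carries one hydrogen and a chlorophenyl ring with the chlorine in the meta position.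

The drawing fixes what must change. Two bonds form, C2-C9 and S4-C1, and each end of the nitrile sulfide comes to rest on one carbon of the alkene: C2 on C9, S4 on C1. The double bond C9-C1 drops to a single bond. C2-N5, drawn triple on the left, is drawn double on the right. The product `C[C:9]1(C)[CH:2]=[N:5][S:4][C@H:1]1c1cccc(Cl)c1` holds a five-membered ring of three carbons, one nitrogen and one sulfur. The two methyl groups remain on C9, and the chlorophenyl ring remains on C1, which is drawn with a defined configuration in the product. That ring takes part in none of the drawn bond changes. What the drawing leaves open is the energy of the route and the position of its transition state.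

For what comes next, energies are given in electronic energy at B3LYP-D3(BJ)/def2-SVP in the gas phase, unless something else is named, and a barrier is counted from the complex of the two partners. Throughout, bond orders are Wiberg bond orders in the IAO basis. Along the path the bonds change in one stage.

Where on the path does the transition state lie? The transition state lies at 23% of the stretch of the path in which the bonds change. Judged by how far the bond changes have come, the transition state is early.

How high is the climb to it? The calculation gives a barrier of 13.8 kcal/mol in electronic energy above the complex of the two partners at B3LYP-D3(BJ)/def2-SVP in the gas phase. Beside it stands a barrier of 18.1 kcal/mol in electronic energy above the complex of the two partners at ωB97M-V/def2-TZVP//B3LYP-D3(BJ)/def2-SVP in the gas phase.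

Turn now to the atoms of the two new bonds, C2 and C9 on one side, S4 and C1 on the other. Where do these atoms stand close to the saddle point? At 26% of the stretch of the path in which the bonds change the electronic energy at B3LYP-D3(BJ)/def2-SVP in the gas phase is 13.6 kcal/mol above the complex of the two partners, with C2-C9 at 2.14 Å (bond order 0.35), S4-C1 at 2.93 Å (0.23).

Where does the path take C2-C9 and S4-C1 next? At 74% of that stretch the energy is -13.1 kcal/mol, with C2-C9 at 1.55 Å (bond order 0.93), S4-C1 at 2.44 Å (0.68). At 74% of that stretch the path is not yet at its end: the energy there lies 22.4 kcal/mol above the minimum at the product end of the path. The step has a reaction energy in electronic energy between the minima at the two ends of the path at B3LYP-D3(BJ)/def2-SVP in the gas phase that comes to -35.5 kcal/mol. With the geometries unchanged, a better level, ωB97M-V/def2-TZVP, gives this step a reaction energy of -44.9 kcal/mol.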